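`CC[N:2](/[CH:5]=[N:3]/c1c(F)c(F)c(F)c(F)c1F)[C:6](C)=O`

Notes to self: one saddle point, several barriers.

Start with the drawing. N2 carries an ethyl group and the acetyl carbon C6, and it is also bonded to C5. C5 bears one hydrogen and is double-bonded to N3, and N3 carries the pentafluorophenyl ring. The whole step as drawn: `CC[N:2](/[CH:5]=[N:3]/c1c(F)c(F)c(F)c(F)c1F)[C:6](C)=O>>CC/[N:2]=[CH:5]/[N:3](c1c(F)c(F)c(F)c(F)c1F)[C:6](C)=O`. As drawn, from left to right, this step is a 1,3-shift of an acyl group between the two nitrogens of an amidine.

Reading across the arrow, C6-N3 forms and C6-N2 breaks, so the acetyl group ends up on the nitrogen that holds the ring, and the ethyl group stays on N2. N2-C5 rises to a double bond and C5-N3 drops to a single bond.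

Open for me: how high is the saddle point of this step? What happens to that number when the kind of energy is swapped? And from which minimum do I count it?

Convention for these notes: unless something else is named, an energy here is an electronic energy at ωB97M-V/def2-TZVP on geometries from B3LYP-D3(BJ)/def2-SVP in the gas phase and a barrier is counted from the reactant at its lowest located minimum. On that footing the step carries a 40.4 kcal/mol barrier at ωB97M-V/def2-TZVP//B3LYP-D3(BJ)/def2-SVP in the gas phase, in electronic energy, above the reactant at its lowest located minimum.

Now go through the kinds of energy, one term at a time. With the zero-point term included, the calculation has a 38.1 kcal/mol barrier at ωB97M-V/def2-TZVP//B3LYP-D3(BJ)/def2-SVP in the gas phase, in electronic energy with zero-point energy, above the reactant at its lowest located minimum. Enthalpy comes next, with a 38.2 kcal/mol barrier at ωB97M-V/def2-TZVP//B3LYP-D3(BJ)/def2-SVP in the gas phase, in enthalpy, above the reactant at its lowest located minimum.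

Next comes the quantity that enters a rate expression: the cost of reaching the saddle point at a given temperature, with thermal motion counted in.

The harmonic treatment gives a 37.9 kcal/mol barrier at ωB97M-V/def2-TZVP//B3LYP-D3(BJ)/def2-SVP in the gas phase, in free energy (harmonic, 1 atm), above the reactant at its lowest located minimum. The treatment of the low modes is the next switch, and it brings a 38.0 kcal/mol barrier at ωB97M-V/def2-TZVP//B3LYP-D3(BJ)/def2-SVP in the gas phase, in free energy (low modes after Grimme, 1 atm), above the reactant at its lowest located minimum. The standard state is the final switch, first for the harmonic case, with a 37.9 kcal/mol barrier at ωB97M-V/def2-TZVP//B3LYP-D3(BJ)/def2-SVP in the gas phase, in free energy (harmonic, 1 M), above the reactant at its lowest located minimum. With the low modes treated as well, the step has a 38.0 kcal/mol barrier at ωB97M-V/def2-TZVP//B3LYP-D3(BJ)/def2-SVP in the gas phase, in free energy (low modes after Grimme, 1 M), above the reactant at its lowest located minimum. For the same comparison at the geometry level, the barrier, counted from the reactant at its lowest located minimum, falls by 2.4 kcal/mol when free energy (low modes after Grimme, 1 M) takes the place of electronic energy at B3LYP-D3(BJ)/def2-SVP in the gas phase.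

Where does the count start? This is one molecule, and every barrier so far starts from the reactant at its lowest located minimum. The path itself has a minimum at its reactant end, and that is a starting point of its own. Counted from there, the calculation has a 36.6 kcal/mol barrier at ωB97M-V/def2-TZVP//B3LYP-D3(BJ)/def2-SVP in the gas phase, in electronic energy, above the minimum at the reactant end of the path.

Now where the step leads. The step has a 4.1 kcal/mol reaction energy at ωB97M-V/def2-TZVP//B3LYP-D3(BJ)/def2-SVP in the gas phase, in electronic energy, between the minima at the two ends of the path. It also has a 6.3 kcal/mol reaction energy at B3LYP-D3(BJ)/def2-SVP in the gas phase, in electronic energy, between the minima at the two ends of the path.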